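Two groups sit directly on the tetrazole ring of `C[c:6]1[n:1][n:4][n:2](-c2cccc(OC(F)(F)F)c2)[n:5]1` and `C[c:6]1[n:1][n:4][n:2](-c2cccc(-c3ccc(F)cc3)c2)[n:5]1`: a methyl group on C6 and a substituted phenyl ring on N2. Both of these atoms take part in the reaction. C6-N1 breaks and N2-N4 breaks, N1 and N4 leave as dinitrogen, and C6, N5 and N2 stay joined as a chain.

What is changed? The phenyl ring on N2 carries one further group at its meta position: trifluoromethoxy in one member, 4-fluorophenyl in the other. That group stands on no reacting atom and next to none.

What should this change do to the barrier? The forecaster reasoned that negative charge would build on N2 in the transition state. It expected the phenyl ring to take up some of that charge. It reasoned that a meta group would act through induction alone. The trifluoromethoxy group should pull some electron density out of the ring and ease the transition state slightly. The forecaster judged the 4-fluorophenyl group close to electrically neutral. It concluded that the two barriers would be effectively the same, with a residual gap in favour of the trifluoromethoxy member.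

The level is ωB97M-V/def2-TZVP//B3LYP-D3(BJ)/def2-SVP in the gas phase and the energies are given in electronic energy, unless something else is named; a barrier is counted from the minimum at the reactant end of the path. The blind forecast that the two barriers would come out about the same does not hold: the barrier in electronic energy above the minimum at the reactant end of the path at ωB97M-V/def2-TZVP//B3LYP-D3(BJ)/def2-SVP in the gas phase for the 4-fluorophenyl member, 46.6 kcal/mol, is higher than that for the trifluoromethoxy member, 45.5 kcal/mol. On the size of the gap, the blind forecast of 0.5 kcal/mol for the gap between the two barriers in electronic energy above the minimum at the reactant end of the path at ωB97M-V/def2-TZVP//B3LYP-D3(BJ)/def2-SVP in the gas phase came out 0.6 kcal/mol too small. The barrier in electronic energy above the minimum at the reactant end of the path at ωB97M-V/def2-TZVP//B3LYP-D3(BJ)/def2-SVP in the gas phase of the 4-fluorophenyl member lies 1.1 kcal/mol above that of the trifluoromethoxy member.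

Next comes the transition state of each member. The changed group belongs to the ring on N2. The bond to ask about is N2-N4, then C6-N1, and then the charges on the atoms at their ends. By bond order is meant the Wiberg bond order in the IAO basis, by charge the IAO charge, at B3LYP-D3(BJ)/def2-SVP. The two members are about the same in the C6-N1 distance, the N2-N4 distance, the charge on C6, the charge on N2, the charge on N4 and the charge on N1, all at the transition state.

How far along the path does each saddle point stand? The transition state is late in both members.

Where does the step end? Dinitrogen leaves in both members, beside `CC#[N+][N-]c1cccc(OC(F)(F)F)c1` for the trifluoromethoxy member and `CC#[N+][N-]c1cccc(-c2ccc(F)cc2)c1` for the 4-fluorophenyl member. The reaction energy in electronic energy between the minima at the two ends of the path at ωB97M-V/def2-TZVP//B3LYP-D3(BJ)/def2-SVP in the gas phase for the trifluoromethoxy member, 18.3 kcal/mol, is lower than that for the 4-fluorophenyl member, 20.2 kcal/mol.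

How far do the two barriers hang on the method? The trifluoromethoxy member shows a barrier for the trifluoromethoxy member of 38.1 kcal/mol in electronic energy above the minimum at the reactant end of the path at B3LYP-D3(BJ)/def2-SVP in the gas phase. The 4-fluorophenyl member shows a barrier for the 4-fluorophenyl member of 39.1 kcal/mol in electronic energy above the minimum at the reactant end of the path at B3LYP-D3(BJ)/def2-SVP in the gas phase.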